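How high is the barrier when this bicyclic ether gives off a hydrogen molecule, and what margin do I keep for a further step of the same sort?

Start with the ring of six reacting atoms at the saddle point, in the reaction `C[CH2:7][C@H:1]1O[C@H]2[CH2:8][C@H:4]21>>C/[CH:7]=[CH:1]\OC1[CH:8]=[CH:4]1.[H][H]`. The steps of one class all share one pattern of changing bonds between the same elements; in this step a hydrogen-hydrogen bond forms, a carbon-carbon bond breaks, two carbon-hydrogen bonds break and two carbon-carbon single bonds become double bonds; the members are steps that start from one molecule, taken from two public data sets and computed anew. Of a structure only the changing bonds, and which of them have an atom in common, decide on membership; 8 non-hydrogen atoms is the largest member's size.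

Going round that ring at the saddle point, you meet H7, C7, C1, C4, C8 and H8. Now take the reactant as drawn. It is a bicyclic ether built from two small rings. The four-membered ring runs through C1, the oxygen, an unlabelled ring carbon and C4. The three-membered ring runs through that unlabelled carbon, C8 and C4, and the two rings share the bond between the unlabelled carbon and C4. C1 bears one hydrogen and an ethyl group, attached through its methylene carbon C7, and H7 is one of the two hydrogens on C7. C4 bears one hydrogen. C8 is a ring methylene carbon, and H8 is one of its two hydrogens.

In this one step, C1-C4 breaks, C7-H7 breaks and C8-H8 breaks, while H7-H8 forms and gives the hydrogen molecule. C7-C1 rises to a double bond, with C7 now bearing the methyl group and one hydrogen, and C1 bearing the oxygen and one hydrogen. C8-C4 rises to a double bond inside a cyclopropene ring, and C8 and C4 now bear one hydrogen each.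

In this class one molecule passes through the saddle point; level, geometries and harmonic frequencies: B3LYP-D3(BJ)/def2-SVP; an ideal gas, 298.15 K, 1 atm; barriers count from the minimum at the reactant end of the path. Three terms lead from the electronic barrier to the free energy of activation: zero-point energy, thermal enthalpy, and minus the temperature times the entropy, each as a change. This step has an electronic barrier of 92.6 kcal/mol; in free energy it stands at 85.6 kcal/mol: a correction of -7.0 kcal/mol. Among 32 steps of this class the correction runs from -8.3 kcal/mol to -5.2 kcal/mol in four cases of five, with -7.0 kcal/mol as its median; the step told here lies inside that range. The rule to carry over: electronic barrier less 7.0 kcal/mol gives the barrier in free energy, within 1.8 kcal/mol for at least four in five counted steps. Here: 85.6 kcal/mol with the median correction, 85.6 kcal/mol by the calculation: 0.0 kcal/mol apart, inside the margin. For steps of this kind the more reliable ωB97M-V/def2-TZVP puts the electronic barrier about 8 kcal/mol higher than B3LYP-D3(BJ)/def2-SVP does, which would make it about 101 kcal/mol for this step.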